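`C/[CH:1]=[CH:2]/[CH:5]=[CH2:9].C[N:6]=[O:8]`

The ring of atoms in which the bonds change has six members: C1, C2, C5 and C9 of the diene, with N6 and O8 of the other reactant. The whole reaction is `C/[CH:1]=[CH:2]/[CH:5]=[CH2:9].C[N:6]=[O:8]>>C[C@H:1]1[CH:2]=[CH:5][CH2:9][N:6](C)[O:8]1`. The diene `C/[CH:1]=[CH:2]/[CH:5]=[CH2:9]` is an open chain of five carbons. C9 is a methylene end, double-bonded to C5; C5 is singly bonded to C2; C2 is double-bonded to C1; and C1 carries the one substituent of the chain, a methyl group. The double bond between C1 and C2 is drawn trans. C2 and C5 each carry one hydrogen and no other group. The other reactant, `C[N:6]=[O:8]`, is nitrosomethane: N6 is double-bonded to O8 and carries a methyl group, and O8 is a terminal atom.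

Two bonds form: C9-N6 forms between the methylene end of the diene and nitrogen, and C1-O8 forms between the methyl-bearing end of the diene and oxygen. In the same step C5-C2 rises to a double bond, C9-C5 drops to a single bond, C2-C1 drops to a single bond and N6-O8 drops to a single bond.

The product `C[C@H:1]1[CH:2]=[CH:5][CH2:9][N:6](C)[O:8]1` is a six-membered ring that runs O8, N6, C9, C5, C2, C1 and back to O8, with oxygen and nitrogen as neighbours and one carbon-carbon double bond, between C2 and C5. The methyl group of the diene ends up on C1, the ring carbon next to O8. C1 now bears a hydrogen, that methyl group, C2 and O8, and it is drawn with one definite configuration. The methyl group of nitrosomethane stays on N6, which is bonded to C9 and O8 in the ring. C9 is a ring methylene between N6 and C5. The two reactants approach each other along the exo path.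

A card of this reaction's class is counted over 54 reactions that we have computed ourselves, each with a path that joins its two ends; each is, as drawn, a hetero-Diels-Alder reaction of a diene with a heterodienophile; all of them are computed here along the path that takes the exo approach, form pairings other than those of a cyclopentadiene, a furan, butadiene or a 1-substituted open-chain diene with an aliphatic aldehyde, and have 7 to 10 non-hydrogen atoms in all. At ωB97M-V/def2-TZVP//B3LYP-D3(BJ)/def2-SVP in the gas phase, all energies are electronic; a barrier counts from the separated molecules. On the card the middle eight tenths of the barriers run from 19.9 kcal/mol to 29.4 kcal/mol, around a median of 22.3 kcal/mol. Tried on its own members, each left out in turn, the median of the others misses the calculated barrier by 2.8 kcal/mol on the mean; 52% of these estimates lie within two kcal/mol. This reaction's own estimate, made without it, is 22.3 kcal/mol. The barrier from the calculation itself is 20.3 kcal/mol. This barrier lies inside the span in which eight of ten of the card's barriers lie. The estimate missed by 2.0 kcal/mol, too high; that is smaller than the card's mean error of 2.8 kcal/mol. At the saddle point, for C9-N6 the card's middle eight tenths run from 1.74 Å to 2.08 Å, the card's estimate is 1.95 Å, the calculated length 1.97 Å; for C1-O8 the card's middle eight tenths run from 2.00 Å to 2.30 Å, the card's estimate is 2.19 Å, the calculated length 2.21 Å. The saddle point is early, judged by how far the bond changes have come.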